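`Brc1ccc(/[N:3]=[CH:7]/[CH:4]=[CH:1]\[CH3:9])cc1>>Brc1ccc([NH:3]/[CH:7]=[CH:4]\[CH:1]=[CH2:9])cc1`

`Cc1ccc(/[N:3]=[CH:7]/[CH:4]=[CH:1]\[CH3:9])cc1>>Cc1ccc([NH:3]/[CH:7]=[CH:4]\[CH:1]=[CH2:9])cc1`

Read from left to right, both reactions drawn here are of one class: each is a [1,5] sigmatropic shift of hydrogen from a methyl group, cis to the imine carbon and facing the lone pair of nitrogen, to the nitrogen of a 1-azadiene, giving a dienamine.

The single change between the two structures lies on the aryl ring attached to N3: the ring carbon opposite the one bonded to N3 bears a bromine atom in the 4-bromophenyl member and a methyl group in the 4-methylphenyl member. That substituent is further off from the reacting atoms: N3 itself gains a bond, the ring carbon bonded to N3 stands next to it, and the substituent lies across the ring. Each reactant is an imine whose nitrogen N3 carries the aryl ring and is double-bonded to C7; C7 is bonded to C4, C4 is double-bonded to C1, and C1 bears the methyl carbon C9, which holds H9. In both members the H9-N3 bond forms and the H9-C9 bond breaks. Along the chain, C9-C1 rises to a double bond, C4-C7 rises to a double bond, C1-C4 drops to a single bond and C7-N3 drops to a single bond. Each product is a secondary amine: N3 bears the former H9, the aryl ring and C7, and the chain from C7 to C9 ends in a terminal methylene group at C9.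

A gap is called only where it is larger than 1.0 kcal/mol; the barriers are given in electronic energy, all of them at B3LYP-D3(BJ)/def2-SVP; for either member a barrier is the height above the reactant at its lowest located minimum; both media use one set of geometries, optimised in the gas phase.

For the 4-bromophenyl member the barrier in the gas phase is 26.4 kcal/mol, for the 4-methylphenyl member it is 25.3 kcal/mol; the gap is 1.1 kcal/mol, and the lower barrier is the 4-methylphenyl member's.

The 4-bromophenyl member's barrier stands at 27.1 kcal/mol and the 4-methylphenyl member's at 25.5 kcal/mol in a conductor-like polarizable continuum model of toluene: the 4-methylphenyl member has the lower barrier, by 1.6 kcal/mol.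

Between the gas phase and the conductor-like model of toluene the two barriers move by +0.7 kcal/mol (the 4-bromophenyl member) and +0.2 kcal/mol (the 4-methylphenyl member); the gap between the two, counted as the 4-methylphenyl member's barrier less the 4-bromophenyl member's, changes from -1.1 kcal/mol to -1.6 kcal/mol, by 0.5 kcal/mol.

Across 163 counted pairs of 135 reactions in this class, a barrier's move has a median size of 0.2 kcal/mol, a gap's move one of 0.2 kcal/mol, and eight of ten gaps move by no more than 0.6 kcal/mol; the order that is called in the gas phase, in 91 pairs, stands in the conductor-like model of toluene in 86, is turned round in none and is too close to call in 5; this pair is one of those counted.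

With a further pair of the class in view, what the gap is in the gas phase serves as the estimate in the conductor-like model of toluene, and eight of ten stay within 0.6 kcal/mol of that; a barrier's own median move, 0.2 kcal/mol, does not exceed a gap's 0.2 kcal/mol; how true the continuum model is lies outside these numbers.

Worked on this pair: a move of 0.5 kcal/mol, within the allowance of 0.6 kcal/mol; the order of the two holds, with the 4-methylphenyl member the lower in the gas phase as in the conductor-like model of toluene.

How often such an estimate holds was counted on some computed cases of the class; for further cases it may hold less often.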